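How high is the barrier of the step `CCc1ccccc1-c1cccc2cc(C[N@@H+:3](C[C@H](C)C(=O)O)[C@@:7](Oc3ccccc3)(OC(C)(C)C)[O-:5])sc12.[nH:1]1cccc[c:9]1=[O:10]>>c1c(cccc1)O[C@@:7](OC(C)(C)C)([N:3](Cc1cc2c(s1)c(ccc2)-c1ccccc1CC)C[C@H](C)C(=O)O)[OH:5].c1cc[c:9]([OH:10])[n:1]c1`, and how long are the changing bonds at its transition state?

The forecaster reasoned that a direct shift of H3 from N3 to O5 would need too tight a ring of atoms, so the pyridone should bridge these neighbours. The pyridone would then hand H1 from N1 to O5 and take H3 onto its oxygen O10. The forecaster judged O5 to be an extremely strong base next to a good acid. It reasoned that the ring made by the two weak contacts would be free of tension, so that the partners should need little reorganisation. It expected the barrier to reflect mostly the shallow well in which the paired molecules would lie. In the forecaster's view O5 would be the strongest base present, and it should pull H1 off N1 first. The forecaster pictured N1-H1 stretched at the saddle point, with H1 closer to O5. It reasoned that the pyridone would then gain anion character, and that this character should make O10 a stronger base. That stronger base should draw H3 away from N3. The forecaster expected H3 to stand roughly central between N3 and O10.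

Read off the drawing, the substrate has C7 bonded to N3, O5, a phenoxy oxygen and a tert-butoxy oxygen. N3 bears H3 and a positive formal charge, and O5 bears a negative formal charge. In the pyridone, H1 stands on the ring nitrogen N1, and O10 is the carbonyl oxygen on C9. Two bonds form, O5-H1 and H3-O10. Two bonds break, N3-H3 and N1-H1. In the products, O5 carries the former H1 and O10 carries the former H3, and neither partner bears a formal charge. What happens here is a proton relay through 2-pyridone which converts a zwitterionic tetrahedral adduct into the neutral one.

The geometries and energies rest on OrbMol v2, which is a neural network potential. Gas-phase electronic energy is meant, counted from the minimum on the reactant side; in that minimum the molecules lie together as one complex. The balance of the step is a -1.0 kcal/mol reaction energy, from the first minimum to the last, where the products remain together as one complex. The step costs a barrier of 5.7 kcal/mol. The blind guess of 3.0 kcal/mol for the barrier lay 2.7 kcal/mol too low. The barrier is counted from a single conformer and arrangement of the partners, and a lower one may exist.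

Now the proton H1. The reactant has N1-H1 at 1.05 Å at the path's start, and the saddle point has N1-H1 measuring 1.37 Å in the transition structure. The forecast of 1.45 Å for N1-H1 proved 0.08 Å too long. On the receiving oxygen, the product has O5-H1 at 0.99 Å at the path's product end, and the saddle point has an O5-H1 separation of 1.13 Å in the transition state.

The bond orders are Wiberg values, taken from GFN2-xTB. The two bonds to H1 appear as N1-H1 with a bond order of 0.34 at the transition state and O5-H1 with a bond order of 0.52. The two neighbouring bonds between heavy atoms appear as C7-O5 with a bond order of 1.12 and O10-C9 with a bond order of 1.38. The two bonds to H3 appear as N3-H3 with a bond order of 0.66 and H3-O10 with a bond order of 0.22.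

Last comes the proton H3. The reactant has N3-H3 measuring 1.04 Å in the path's first minimum, and the saddle point has an N3-H3 separation of 1.11 Å in the transition structure. On the pyridone's oxygen, the product has H3-O10 at 1.00 Å at the path's end, and the saddle point has H3-O10 at 1.46 Å in the transition structure. The guess of 1.30 Å for H3-O10 ended up 0.16 Å too short. The potential was trained to match ωB97M-V/def2-TZVPD. A fit to DFT on steps of this kind lowered the energy of the saddle point by three tenths of a kcal/mol. Zero-point energy is left out of the electronic energies, and a hydrogen moves in this step.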